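How high is the barrier for the saturated ring on this molecule to change its shape? Here is the compound from our last talk: `Cc1c(N2CCN(C)CC2)c(=O)oc2cc(O)cc([O:1][CH:7]3[CH2:3][CH2:4][CH2:2][CH2:5][CH2:6]3)c12`. The core is a pair of fused rings, a benzene ring joined to a lactone ring that holds a ring oxygen and a carbonyl. The lactone ring carries a methyl group and, on the neighbouring carbon, a piperazine attached through nitrogen, with its own methyl on the far nitrogen. The benzene ring carries a free hydroxyl and, meta to it, the ether oxygen O1. That ether position lies next to the ring fusion, on the same edge of the core as the methyl group on the lactone ring. Both geometries and energies were obtained with a neural network potential named OrbMol v2. O1 ties the core to C7, the one carbon of the saturated ring that bears a substituent. The moving part is C7-C6-C5-C2-C4-C3, with a last bond running from C3 back to C7. C6 and C3 flank C7, C2 sits opposite it across the ring, and every member besides C7 is a plain methylene. The start and the end of this path are drawn alike, with every bond kept.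

Where does O1 point in the chair? Which of the two chairs is the lower one? What shape does the ring reach at the far end of the path, and how deep is its pucker along the way? What does the crossing cost?

What happens here is a cyclohexane ring passing out of its chair. In the chair, O1 on C7 is axial. Whether this chair is the lower of the two was not computed. The ring begins as a chair and finishes as a twist-boat. The ring's puckering amplitude is 0.56 Å in the chair, 0.58 Å at the saddle and 0.78 Å in the twist-boat. Energies are gas-phase electronic energy, counted from the starting form. The path crosses a saddle point 10.7 kcal/mol above the start. The path was followed from one initial conformer. The second minimum sits 5.7 kcal/mol above the first. The potential mimics ωB97M-V/def2-TZVPD. The same energy profile holds a barrier of 5.0 kcal/mol for the way back. Other ways out of this chair, and the other chair, were not computed.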